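`C[C@@:1]1(c2ccncc2)[CH:8]=[CH:3][O:9]1`

Note to self, for when I come back to this ring opening. C1 carries a methyl group and a pyridine ring, and the same carbon is bonded to O9 and to C8. C8 and C3 carry one hydrogen each and share the double bond, and O9 bridges C3 back to C1. The drawn reactant has a four-membered ring made of one oxygen and three carbons. The whole change as drawn: `C[C@@:1]1(c2ccncc2)[CH:8]=[CH:3][O:9]1>>C/[C:1](c1ccncc1)=[CH:8]/[CH:3]=[O:9]`.

As drawn, from left to right, this step is a four-electron ring opening of a 2H-oxete.

Reading the two sides against each other, O9-C1 breaks. C8-C1 rises to a double bond, C3-C8 drops to a single bond, and O9-C3 rises to a double bond.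

The saddle point and the minima on both sides were optimised at B3LYP-D3(BJ)/def2-SVP, in the gas phase. Every other level here is a single point on those geometries. Two questions for these notes: how high is the barrier to this opening, and how far does that number differ from level to level?

Barriers are counted from the reactant at its lowest located minimum; unless something else is named they are given in electronic energy, in the gas phase, at B3LYP-D3(BJ)/def2-SVP. The geometry's own level puts in a barrier in electronic energy above the reactant at its lowest located minimum at B3LYP-D3(BJ)/def2-SVP in the gas phase that comes to 22.7 kcal/mol. The first single point brings a barrier in electronic energy above the reactant at its lowest located minimum at B3LYP/def2-SVP//B3LYP-D3(BJ)/def2-SVP in the gas phase that comes to 23.5 kcal/mol. Next on the list of functionals stands a barrier in electronic energy above the reactant at its lowest located minimum at PBE0-D3(BJ)/def2-SVP//B3LYP-D3(BJ)/def2-SVP in the gas phase that comes to 26.9 kcal/mol. Moving to another basis set, the calculation has a barrier in electronic energy above the reactant at its lowest located minimum at M06-2X/6-31G(d)//B3LYP-D3(BJ)/def2-SVP in the gas phase that comes to 31.3 kcal/mol. The final entry is a barrier in electronic energy above the reactant at its lowest located minimum at ωB97M-V/def2-TZVP//B3LYP-D3(BJ)/def2-SVP in the gas phase that comes to 27.1 kcal/mol.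

Now the far end of the step: what separates the opened product from the ring? The same geometries carry a reaction energy of -27.7 kcal/mol in electronic energy between the separate, relaxed molecules of the two sides at B3LYP-D3(BJ)/def2-SVP in the gas phase. Beside it stands a reaction energy of -27.4 kcal/mol in electronic energy between the separate, relaxed molecules of the two sides at B3LYP/def2-SVP//B3LYP-D3(BJ)/def2-SVP in the gas phase. The next single point has a reaction energy of -23.1 kcal/mol in electronic energy between the separate, relaxed molecules of the two sides at PBE0-D3(BJ)/def2-SVP//B3LYP-D3(BJ)/def2-SVP in the gas phase. Then comes a reaction energy of -23.0 kcal/mol in electronic energy between the separate, relaxed molecules of the two sides at M06-2X/6-31G(d)//B3LYP-D3(BJ)/def2-SVP in the gas phase. The final entry here is a reaction energy of -23.4 kcal/mol in electronic energy between the separate, relaxed molecules of the two sides at ωB97M-V/def2-TZVP//B3LYP-D3(BJ)/def2-SVP in the gas phase.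

Back to the barrier, this time as shifts, in the same order of levels. At B3LYP-D3(BJ)/def2-SVP, in electronic energy, the D3(BJ) dispersion term moves the barrier, counted from the reactant at its lowest located minimum, by 0.8 kcal/mol, which counts as about the same. Next, set against B3LYP-D3(BJ)/def2-SVP, PBE0-D3(BJ)/def2-SVP//B3LYP-D3(BJ)/def2-SVP raises the barrier, counted from the reactant at its lowest located minimum, by 4.1 kcal/mol, both in electronic energy in the gas phase. Then, set against B3LYP-D3(BJ)/def2-SVP, M06-2X/6-31G(d)//B3LYP-D3(BJ)/def2-SVP raises the barrier, counted from the reactant at its lowest located minimum, by 8.5 kcal/mol, both in electronic energy in the gas phase. Finally, set against B3LYP-D3(BJ)/def2-SVP, ωB97M-V/def2-TZVP//B3LYP-D3(BJ)/def2-SVP raises the barrier, counted from the reactant at its lowest located minimum, by 4.4 kcal/mol, both in electronic energy in the gas phase.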